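Which bonds have to be made and broken, named by their atom labels, in `C#C[C:4](C)=[O:2].[H]/N=[CH:3]/[NH2:8]>>C#C[CH:4](C)[OH:2].N=[C:3]=[NH:8]`? In this step a carbon-hydrogen bond forms, a hydrogen-oxygen bond forms, a carbon-hydrogen bond breaks, a hydrogen-nitrogen bond breaks, a carbon-nitrogen single bond becomes a double bond and a carbon-oxygen double bond becomes a single bond; the steps of its class, steps that start from two molecules, taken from a public data set and computed anew, all share this pattern of bonds between the same elements. Of a structure only the changing bonds, and which of them have an atom in common, decide on membership; 9 non-hydrogen atoms is the largest member's size. Two bonds have to be made, C4-H3 and O2-H8, and two have to be broken, C3-H3 and N8-H8. One molecule is a ketone: its carbonyl carbon C4 carries a methyl group and an ethynyl group, and O2 is the carbonyl oxygen, double-bonded to C4. The other molecule is formamidine: C3 carries H3, a double bond to an imine nitrogen with one hydrogen on it, and a single bond to N8, an amino nitrogen that bears H8 and one further hydrogen. H3 passes from C3 to C4, and H8 passes from N8 to O2. At the saddle point the reacting atoms form a ring of six atoms. C4-O2 drops to a single bond, and N8-C3 rises to a double bond. One product is an alcohol, whose C4 now bears the former H3 and whose O2 is a hydroxyl oxygen bearing the former H8. The other product is carbodiimide, whose C3 bears no hydrogen and stands between two double bonds to nitrogen. Barriers from the separated molecules, in electronic energy, in the gas phase, on geometries optimised at B3LYP-D3(BJ)/def2-SVP. From B3LYP/def2-SVP to B3LYP-D3(BJ)/def2-SVP this step's barrier goes from 42.0 kcal/mol to 37.7 kcal/mol: by -4.3 kcal/mol. Of its class 47 steps are computed alike: for them that move has a median of -4.5 kcal/mol, and eight of ten lie between -6.1 kcal/mol and -3.6 kcal/mol: this step lies inside that span. The barrier at B3LYP-D3(BJ)/def2-SVP of a next step computed alike is estimated by its barrier at B3LYP/def2-SVP with the class's median added, give or take 1.6 kcal/mol: eight of ten or more of the counted steps lay inside. With nothing added this step's barriers at B3LYP/def2-SVP and at B3LYP-D3(BJ)/def2-SVP lie 4.3 kcal/mol apart; the sum with the median, 37.5 kcal/mol, is 0.2 kcal/mol off, within the allowance. This step is itself among the 47 steps counted.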